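Bonds to make and break in `COC[C@@H:2]1[CH:7]=[C:8](C(F)(F)F)[O:6]1>>COC/[CH:2]=[CH:7]/[C:8](C(F)(F)F)=[O:6]`: O6-C2 breaks, and that is the one bond drawn as lost, with no new link between atoms that were apart. Note to self, the reactant next. It is a four-membered ring of three carbons and one oxygen, with a carbon-carbon double bond inside the ring. C2 is the saturated ring carbon, a stereocentre bearing one hydrogen and a methoxymethyl chain. C7, its neighbour in the ring, bears one hydrogen and is one end of the ring double bond. C8 is the other end of that double bond; it bears the trifluoromethyl group and is joined to O6. O6 closes the ring by its link to C2, and the ether oxygen of the side chain stands one carbon away from C2. With the ring open, the remaining bonds shift: C7-C2 rises to a double bond, O6-C8 rises to a double bond, and C8-C7 drops to a single bond. The product is an open-chain ketone: O6 is its carbonyl oxygen on C8, and C2 and C7 are now the alkene carbons, drawn trans, each bearing one hydrogen, with the stereocentre gone.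

54 reactions that we have computed ourselves make up a card (the numbers of one class's reactions, counted together) of this reaction's class: each is, as drawn, a four-electron ring opening of a 2H-oxete; these reactions all start from a 2H-oxete with a group at position 2, the saturated carbon, a 3-methyl or 4-methyl-2H-oxete with a group at position 2, a 2-methyl-2H-oxete with a group at position 3 or 4, or a 2H-oxete with a trifluoromethyl group at position 4 and a group at position 2; the card takes, of each reaction, the path that forms the new stereogenic double bond in the (E) form. The setting: electronic energy, ωB97M-V/def2-TZVP//B3LYP-D3(BJ)/def2-SVP, the gas phase; a barrier is measured from the minimum at the reactant end of the path. The card's median barrier is 21.2 kcal/mol, and eight of ten of its barriers lie between 15.2 kcal/mol and 27.5 kcal/mol. The card's test on itself: each member is left out in turn and given the median of the others; the mean absolute error is 3.9 kcal/mol, and 31% of the estimates lie within two kcal/mol. Without this reaction in the count the card's median, its estimate, is 21.1 kcal/mol. Calculated, this reaction's barrier is 24.7 kcal/mol. Held against the range that eight in ten of the card's barriers fill, this barrier lies inside it. The estimate came out 3.6 kcal/mol too low, a miss about as large as the card's mean error of 3.9 kcal/mol. At the saddle point, in eight of ten of the card's reactions O6-C2 measures between 1.96 Å and 2.01 Å; the card's estimate is 1.98 Å, the calculated length 2.01 Å.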